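`COC(=O)[N-:7][N+:8](C)=[CH2:1].C[C:6]#[C:5]CO`

Two bonds have to be made: C1-C5 forms between the methylene carbon of `COC(=O)[N-:7][N+:8](C)=[CH2:1]` and one alkyne carbon of `C[C:6]#[C:5]CO`, and N7-C6 forms between the negatively charged nitrogen and the other alkyne carbon. As drawn, C1-N8 drops to a single bond and C5-C6 drops to a double bond. C1 is joined to N8 and N8 to N7, so a ring closes, and the product `COC(=O)[N:7]1[N:8](C)[CH2:1][C:5](CO)=[C:6]1C` holds a five-membered ring of two nitrogen and three carbon atoms. In that ring C5 bears the hydroxymethyl group, C6 a methyl group, N8 a methyl group and N7 the methyl carbamate group. The formal charges on N7 and N8 are gone in the product.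

The saddle point of this step and the minima on both sides of it were optimised at B3LYP-D3(BJ)/def2-SVP in the gas phase; every other level named below is a single point on those geometries. How high is the barrier, and by how much does its value differ once another level is applied to the same structures? A convention comes before any energy: energies are given in electronic energy at B3LYP-D3(BJ)/def2-SVP in the gas phase, unless something else is named, and a barrier is counted from the separated molecules.

The shifts are taken level by level, beginning with the level that keeps the name of the exchange-correlation part. In the calculation, set against B3LYP-D3(BJ)/def2-SVP, B3LYP/6-31G(d)//B3LYP-D3(BJ)/def2-SVP raises the barrier, counted from the separated molecules, by 8.4 kcal/mol, both in electronic energy in the gas phase. Next comes the second family of levels with the basis set of the geometry: set against B3LYP-D3(BJ)/def2-SVP, PBE0-D3(BJ)/def2-SVP//B3LYP-D3(BJ)/def2-SVP moves the barrier, counted from the separated molecules, by 0.7 kcal/mol, which counts as about the same, both in electronic energy in the gas phase. With the remaining basis set, set against B3LYP-D3(BJ)/def2-SVP, PBE0-D3(BJ)/def2-TZVP//B3LYP-D3(BJ)/def2-SVP raises the barrier, counted from the separated molecules, by 3.2 kcal/mol, both in electronic energy in the gas phase.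

The barriers themselves come in the same order. The level of the geometry yields a barrier of 2.7 kcal/mol in electronic energy above the separated molecules at B3LYP-D3(BJ)/def2-SVP in the gas phase. The first single point has a barrier of 11.1 kcal/mol in electronic energy above the separated molecules at B3LYP/6-31G(d)//B3LYP-D3(BJ)/def2-SVP in the gas phase. The second comes out as a barrier of 2.0 kcal/mol in electronic energy above the separated molecules at PBE0-D3(BJ)/def2-SVP//B3LYP-D3(BJ)/def2-SVP in the gas phase. The third is a barrier of 6.0 kcal/mol in electronic energy above the separated molecules at PBE0-D3(BJ)/def2-TZVP//B3LYP-D3(BJ)/def2-SVP in the gas phase.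

What does ring closure return in energy? The optimisation level finds a -68.2 kcal/mol reaction energy in electronic energy between the separate, relaxed molecules of the two sides at B3LYP-D3(BJ)/def2-SVP in the gas phase. The first single point has a -58.8 kcal/mol reaction energy in electronic energy between the separate, relaxed molecules of the two sides at B3LYP/6-31G(d)//B3LYP-D3(BJ)/def2-SVP in the gas phase. Then comes a -77.2 kcal/mol reaction energy in electronic energy between the separate, relaxed molecules of the two sides at PBE0-D3(BJ)/def2-SVP//B3LYP-D3(BJ)/def2-SVP in the gas phase. The list closes with a -68.9 kcal/mol reaction energy in electronic energy between the separate, relaxed molecules of the two sides at PBE0-D3(BJ)/def2-TZVP//B3LYP-D3(BJ)/def2-SVP in the gas phase.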